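The forecaster could see the two reactants, `[H]/N=[CH:8]/[CH3:2]` and `CN(N)[N:5]=[CH2:1]`, the two products, `N=[C:8]=[CH2:2]` and `CN(N)[NH:5][CH3:1]`, and the bonds that change. It could see no number of the calculation: no energy, no distance, no bond order.

What do the drawn structures say? C2 gives up H2 and C8 gives up H8, so C2-H2 breaks and C8-H8 breaks. On the other molecule C1-H2 forms and N5-H8 forms. Between the reactant and the product pictures C2-C8 rises to a double bond, and C1-N5 drops to a single bond. The atoms C1, H2, C2, C8, H8 and N5 close a ring of six at the transition state.

How high did the forecaster put the barrier? The forecaster reasoned that neither breaking bond is activated, a mistake in the case of C2-H2, which is activated by being α to the imine. It thought that the carbon bearing H8 would grip that hydrogen strongly, and that H2 would be only mildly acidified by the neighbouring imine group. The forecaster argued that donation from the adjacent amino nitrogen should make C1 a poor taker of hydrogen. It expected the cumulated product to be costly to make, so the step should run against the energy. The forecaster concluded that the barrier should therefore be high.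

What should the saddle point look like? The forecaster reasoned that a step costing energy should have a transition state like its products, so it expected both breaking bonds to be well stretched. The forecaster thought that N5 would take up H8 readily, so that C8-H8 should be substantially broken. It expected the hydrogen handed from carbon to carbon to sit nearer the middle, with C2-H2 stretched somewhat beyond it.

The RGD1 data set reports no path followed from this saddle point at a DFT level; it assigned the saddle point to this reaction with a trained classifier. The saddle point and the energies are the set's: electronic energies at B3LYP-D3/TZVP in the gas phase, each side as the set optimised it, each molecule on its own. Ours, at B3LYP-D3(BJ)/def2-SVP on the set's geometries, are the bond orders (Wiberg, IAO basis) and the IAO charges.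

How long are the two breaking bonds? The optimised saddle point has a C2-H2 distance of 1.49 Å at the transition state. For this bond, the forecast of 1.45 Å for C2-H2 was 0.04 Å too short, which counts as a hit. Its neighbour in the ring shows a C8-H8 distance of 1.36 Å. The forecast of 1.55 Å for C8-H8 was 0.19 Å too long. The two new bonds come with a C1-H2 distance of 1.28 Å and an N5-H8 distance of 1.31 Å.

How far has each bond come in bond order? For the pair on H2, C1-H2 has made 61% of its change in bond order, and C2-H2 has made 60% of its change in bond order. For the pair on H8, N5-H8 has made 52% of its change in bond order, and C8-H8 has made 51% of its change in bond order. Over the set, the four forming and breaking bonds have made 56% of their change in bond order on average. On the place of the saddle point between the two sides: the blind forecast that the transition state would be late does not hold: the saddle point is central.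

What does the step cost? The calculation gives a 13.8 kcal/mol reaction energy. The way back has a 46.4 kcal/mol reverse barrier above the separate products. In the forward direction the computed energies yield a barrier above the separate reactants that comes to 60.2 kcal/mol. Against that figure, the blind forecast of 70.0 kcal/mol for the barrier was 9.8 kcal/mol too high.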